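Look at what sits on the reacting atoms in `C/[CH:6]=[CH:7]/[CH:5]=[CH2:4].C/[N:1]=[CH:9]/C1OCCO1>>C[C@H:6]1[CH:7]=[CH:5][CH2:4][C@H:9](C2OCCO2)[N:1]1C`. The four-carbon chain ends in a methylene group at C4 and carries a methyl group on C6 at its other end. C5 and C7, the two inner carbons, hold hydrogen. On the other partner, N1 bears a methyl group, and C9 bears a hydrogen and a five-membered ring with two oxygens, attached through the ring carbon that lies between those oxygens. So three of the four atoms at the ends of the new bonds carry a group, and C4 is the one that carries none.

As drawn, from left to right, this step is a hetero-Diels-Alder reaction of a diene with a heterodienophile.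

Reading the drawing through, C4-C9 forms and C6-N1 forms, and these two new bonds close a six-membered ring. C9-N1 drops to a single bond. C4-C5 and C7-C6 drop to single bonds, and C5-C7 rises to a double bond, the one double bond left in the ring. The methyl groups on C6 and N1 and the oxygen ring on C9 stay where they were, now on the new ring.

For anyone planning this step, the questions are plain. How high is the barrier? How much does that number depend on the level of theory? And how much energy separates the starting materials from the product?

The saddle point has the reacting atoms in a ring of six atoms, and its shape is exo. It and the minima on both sides were optimised at B3LYP-D3(BJ)/def2-SVP in gas phase. Every other level here is a single point on those geometries. What follows is electronic energy at B3LYP-D3(BJ)/def2-SVP in the gas phase, with each barrier counted from the separated molecules, wherever nothing else is named.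

Start with the change of basis set: set against B3LYP-D3(BJ)/def2-SVP, B3LYP-D3(BJ)/6-31G(d)//B3LYP-D3(BJ)/def2-SVP moves the barrier, counted from the separated molecules, by 0.6 kcal/mol: the two values count as about the same; both barriers are in electronic energy in the gas phase. Next comes the change of functional on the def2-SVP basis: set against B3LYP-D3(BJ)/def2-SVP, PBE0-D3(BJ)/def2-SVP//B3LYP-D3(BJ)/def2-SVP lowers the barrier, counted from the separated molecules, by 1.7 kcal/mol; both barriers are in electronic energy in the gas phase.

What goes into the notebook for the barrier of this step? The barrier in electronic energy above the separated molecules in the gas phase, always with the saddle point and the minima on both sides as optimised at B3LYP-D3(BJ)/def2-SVP, comes to 12.0 kcal/mol at B3LYP-D3(BJ)/def2-SVP, 12.6 kcal/mol at B3LYP-D3(BJ)/6-31G(d) and 10.3 kcal/mol at PBE0-D3(BJ)/def2-SVP.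

Now the other end of the step, the ring product set against the two starting materials. For this pair the calculation arrives at a -34.8 kcal/mol reaction energy between the separate, relaxed molecules of the two sides, in electronic energy at B3LYP-D3(BJ)/def2-SVP in the gas phase. The single point with the other basis set has a -32.6 kcal/mol reaction energy between the separate, relaxed molecules of the two sides, in electronic energy at B3LYP-D3(BJ)/6-31G(d)//B3LYP-D3(BJ)/def2-SVP in the gas phase. The single point with the other functional has a -44.3 kcal/mol reaction energy between the separate, relaxed molecules of the two sides, in electronic energy at PBE0-D3(BJ)/def2-SVP//B3LYP-D3(BJ)/def2-SVP in the gas phase. Outside that comparison, ωB97M-V/def2-TZVP, which benchmarks usually find more accurate, gives this step a barrier of 19.7 kcal/mol and a reaction energy of -34.2 kcal/mol on the same geometries.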